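`c1cc([C:2]([CH:8]=[C:10]=[O:6])=[O:4])co1.CS(=O)(=O)/[N:5]=[CH:7]/C`

What does replacing the 3-furyl group on C2 by a difluoromethyl group do to the barrier and the transition state of the ring closure between an acylketene and a sulfonyl imine?

The two ketenes are `c1cc([C:2]([CH:8]=[C:10]=[O:6])=[O:4])co1` and `FC(F)[C:2]([CH:8]=[C:10]=[O:6])=[O:4]`, and each meets the imine `CS(=O)(=O)/[N:5]=[CH:7]/C`. C2 bears the carbonyl oxygen O4 and the varied group, and C8 joins it to the ketene carbon C10. Two bonds form, O4-C7 and C10-N5. C2-C8 rises to a double bond, O4-C2 drops to a single bond, C8-C10 drops to a single bond and C7-N5 drops to a single bond. The product of the 3-furyl member is `C[C@@H:7]1[O:4][C:2](c2ccoc2)=[CH:8][C:10](=[O:6])[N:5]1S(C)(=O)=O`, with a six-membered ring. The varied group therefore sits on C2, an atom that gets no new partner, directly next to O4, the atom that bonds to C7.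

The forecaster reasoned that negative charge would build up over the ketene fragment with the attack of N5 on C10. It reasoned that the group on C2 would govern how well that charge is accommodated. The forecaster expected the difluoromethyl group to make C10 more electrophilic and to stabilize the charge. The 3-furyl group was thought to donate into the ketene and to stabilize the reactant, and that stabilization would have to be given up on the way to the transition state. The forecaster concluded that the difluoromethyl member should have the lower barrier and guessed a value for the gap.

Barriers are counted from the separated molecules; unless something else is named they are given in electronic energy, in the gas phase, at ωB97M-V/def2-TZVP//B3LYP-D3(BJ)/def2-SVP. The blind forecast that the difluoromethyl member would have the lower barrier holds: the barrier in electronic energy above the separated molecules at ωB97M-V/def2-TZVP//B3LYP-D3(BJ)/def2-SVP in the gas phase for the difluoromethyl member, 2.7 kcal/mol, is lower than that for the 3-furyl member, 3.9 kcal/mol. As for the size of the gap, the blind forecast of 2.5 kcal/mol for the gap by which the difluoromethyl member would lie below the other, both barriers taken in electronic energy above the separated molecules at ωB97M-V/def2-TZVP//B3LYP-D3(BJ)/def2-SVP in the gas phase, came out 1.3 kcal/mol too large, which counts as a hit. In the calculation, the barrier in electronic energy above the separated molecules at ωB97M-V/def2-TZVP//B3LYP-D3(BJ)/def2-SVP in the gas phase of the difluoromethyl member lies 1.2 kcal/mol below that of the 3-furyl member.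

Now the two transition states. Bond orders are Wiberg bond orders in the IAO basis, at B3LYP-D3(BJ)/def2-SVP. In the calculation, the transition state is early in both members. O4 stands next to the carbon that carries the varied group. The bond to ask about next is therefore the one it forms to C7. At O4-C7, the share of its change in bond order that O4-C7 has made at the transition state of the 3-furyl member, 11%, is larger than that at the transition state of the difluoromethyl member, 4%. Turning to the ketene carbon and C10-N5, the two members are about the same in the mean share of their change in bond order that the two forming bonds have made and the share of its change in bond order that C10-N5 has made, all at the transition state. Within the difluoromethyl member, at the transition state of the difluoromethyl member, C10-N5 is further along than O4-C7. On how evenly the bonds change, the synchronicity at the transition state of the 3-furyl member, 0.72, is larger than that at the transition state of the difluoromethyl member, 0.27. At the end of the step, the reaction energy in electronic energy between the separate, relaxed molecules of the two sides at ωB97M-V/def2-TZVP//B3LYP-D3(BJ)/def2-SVP in the gas phase for the 3-furyl member, -33.9 kcal/mol, and that for the difluoromethyl member, -33.1 kcal/mol, are about the same. Finally, the barrier in electronic energy above the separated molecules at B3LYP-D3(BJ)/def2-SVP in the gas phase for the 3-furyl member, -4.7 kcal/mol, and that for the difluoromethyl member, -5.5 kcal/mol, are about the same.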